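`CCC(=O)C(C)(C)[C:6]#[CH:2].C[S:7][OH:5]>>CCC(=O)C(C)(C)/[CH:6]=[CH:2]/[S@:7](C)=[O:5]`

`COC(=O)CC(C)(C)[C:6]#[CH:2].C[S:7][OH:5]>>COC(=O)CC(C)(C)/[CH:6]=[CH:2]/[S@@:7](C)=[O:5]`

Each of the two reactions drawn here, read from left to right, is a syn addition of a sulfenic acid to an alkyne over five centres, giving the vinyl sulfoxide.

What stays the same in the propanoyl member and the (methoxycarbonyl)methyl member is the reacting core. Each alkyne is terminal, with C6 triple-bonded to C2, a hydrogen on C2, and C6 attached to a quaternary carbon that carries two methyl groups. The partner is also the same: methanesulfenic acid, in which a methyl group sits on S7 and S7 is bonded to O5, which bears H5. In each member the bond C2-S7 forms, the bond C6-H5 forms and the bond O5-H5 breaks, in the same step. C6-C2, triple in the alkyne, is double in the product, and S7-O5 goes from single to double. The one group that is changed stands on the quaternary carbon. In the propanoyl member a ketone carbonyl is bonded directly to that carbon, with an ethyl group on its other side; in the (methoxycarbonyl)methyl member a methylene is bonded to that carbon and carries a methyl ester. The quaternary carbon stands between this group and C6, and the group holds no reacting atom. Each product is a vinyl sulfoxide, with S7 on C2, the former H5 on C6, and O5 as the sulfoxide oxygen.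

The two barriers have one kind of zero: the separated molecules; one set of geometries, from the gas phase, serves both media; all barriers here are electronic energies from one level, B3LYP-D3(BJ)/def2-SVP; at 1.0 kcal/mol or less a gap counts as too close to call.

The propanoyl member comes to a barrier of 8.6 kcal/mol in the gas phase, the (methoxycarbonyl)methyl member to one of 6.7 kcal/mol; the (methoxycarbonyl)methyl member's is the lower by 1.9 kcal/mol.

In a conductor-like polarizable continuum model of toluene one finds a barrier of 10.2 kcal/mol for the propanoyl member and of 8.9 kcal/mol for the (methoxycarbonyl)methyl member; the (methoxycarbonyl)methyl member's is the lower by 1.3 kcal/mol.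

The change from the gas phase to the conductor-like model of toluene moves the propanoyl member's barrier by +1.6 kcal/mol and the (methoxycarbonyl)methyl member's by +2.2 kcal/mol; the gap between the two, counted as the (methoxycarbonyl)methyl member's barrier less the propanoyl member's, changes from -1.9 kcal/mol to -1.3 kcal/mol, by 0.6 kcal/mol.

Over 212 counted pairs, made of 169 reactions of this class, a barrier's move has a median size of 1.7 kcal/mol, a gap's move one of 0.2 kcal/mol, and eight of ten gaps move by no more than 0.4 kcal/mol; among the 99 pairs with a called gap in the gas phase the order is the same in the conductor-like model of toluene for 94, the other way round for none and too close to call for 5; the count holds this pair too.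

Should a further pair of this class come up, the gap in the gas phase stands for the gap in the conductor-like model of toluene, give or take 0.4 kcal/mol in eight cases of ten; the barriers themselves move at least twice as far: 1.7 kcal/mol in the median against 0.2 kcal/mol; none of these numbers says how accurate the continuum model is.

For this pair the gap's move is 0.6 kcal/mol: beyond the 0.4 kcal/mol of eight in ten; and the order stands: the lower barrier is the (methoxycarbonyl)methyl member's in the gas phase and in the conductor-like model of toluene.

How often such an estimate holds was counted on some computed cases of the class; for further cases it may hold less often.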